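You start where the forecaster started: with the drawn structures, the bonds that change, the level and the medium, and with no number of the calculation at all. Here is the step: `CC[C:4]#[N+:9][CH2-:8].C[C:7]#[C:6]c1cc(F)cc(F)c1>>CC[C:4]1=[N:9][CH2:8][C:7](C)=[C:6]1c1cc(F)cc(F)c1`. As drawn, from left to right, this step is a 1,3-dipolar cycloaddition of a nitrile ylide to an alkyne. Partner A is `[CH2-:8][N+:9]#[C:4]CC`, which bears C4, C8 and N9, and partner B is `C[C:7]#[C:6]c1cc(F)cc(F)c1`, which bears C6 and C7.

Take a moment with the labels. What do you see on partner A? N9 stands between C4, which carries the ethyl group, and C8, a methylene end. And on partner B? C6 carries the difluorophenyl ring and C7 carries the methyl group, with a triple bond between them. Which bonds form? C4-C6 and C8-C7 form, so a ring closes. The product holds a five-membered ring with one nitrogen in it.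

Now reason as the forecaster did. The forecaster reasoned that the electron density of partner A would gather on C8. It expected the aryl ring to polarize the triple bond and to make C7 the better site for attack. C8-C7 should then be the leading bond, and C4 should close onto C6 behind it. The forecaster expected a strongly exothermic step, and it expected an early transition state with both forming bonds still long. At that saddle point C8-C7 should be the short distance of the two and C4-C6 the long one. The barrier from the complex should include the cost of organizing the two partners. It guessed a figure for that barrier and for each of the two distances.

What does the calculation make of the saddle point? The structure it finds has a single imaginary frequency of 308i cm-1, and along the path the bonds change in one stage. Begin with the bond that reaches the carbon bearing the aryl ring. The optimised structure has C4-C6 measuring 2.49 Å at the transition state, and the forecast of 2.65 Å for C4-C6 was 0.16 Å too long. And the bond from the methylene end? Here the structure has C8-C7 measuring 2.46 Å. The forecast of 2.25 Å for C8-C7 was 0.21 Å too short. C4-C6 at the transition state, 2.49 Å, and C8-C7, 2.46 Å, are about the same. The finished ring has C4-C6 measuring 1.49 Å at the product end of the path and C8-C7 measuring 1.51 Å.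

How do the two bonds share the motion across the saddle point? Of the stretching of the two forming bonds in the imaginary mode, C4-C6 makes up 24%, and of the stretching of the two forming bonds in the imaginary mode, C8-C7 makes up 76%.

How far have the bonds come? By bond order is meant the Wiberg bond order in the IAO basis, by charge the IAO charge, at B3LYP-D3(BJ)/def2-SVP. The saddle point shows a C4-C6 bond order of 0.16 at the transition state and a C8-C7 bond order of 0.22. What of the bonds already present in the partners? At the same point you find a C6-C7 bond order of 2.53 and a C8-N9 bond order of 1.41. C4-C6 has made 15% of its change in bond order, and C8-C7 has made 21% of its change in bond order. On average the two forming bonds stand at 18% of their change in bond order, with a synchronicity of 0.82 at the transition state. Where on the path does this saddle point stand? The blind forecast that the transition state would be early holds: this is an early transition state.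

Which pair of frontier orbitals stands closest? The gap from the HOMO of partner A to the LUMO of partner B at B3LYP-D3(BJ)/def2-SVP, 4.0 eV, is smaller than the gap from the HOMO of partner B to the LUMO of partner A at B3LYP-D3(BJ)/def2-SVP, 6.5 eV. And the charge between the partners? Partner A has given up 0.17 e of charge at the transition state, and partner B has taken up 0.17 e of charge at the transition state.

What does all this cost in energy? Unless something else is named, barriers are counted from the complex of the two partners and given in free energy (harmonic, 1 M), in the gas phase, at ωB97M-V/def2-TZVP//B3LYP-D3(BJ)/def2-SVP. Take the whole step, which comes with a -81.0 kcal/mol reaction energy in free energy (harmonic, 1 M) between the minima at the two ends of the path at ωB97M-V/def2-TZVP//B3LYP-D3(BJ)/def2-SVP in the gas phase. And the barrier itself? Keeping the structures of the saddle point and of the minima on both sides as B3LYP-D3(BJ)/def2-SVP gave them, the barrier in free energy (harmonic, 1 M) above the complex of the two partners in the gas phase is 14.0 kcal/mol at B3LYP-D3(BJ)/def2-SVP, 15.0 kcal/mol at M06-2X/6-311+G(d,p), 12.2 kcal/mol at PBE0-D3(BJ)/def2-SVP, 16.5 kcal/mol at ωB97X-D/def2-TZVP and 15.0 kcal/mol at ωB97M-V/def2-TZVP. The blind forecast of 17.0 kcal/mol for the barrier in free energy (harmonic, 1 M) above the complex of the two partners at ωB97M-V/def2-TZVP//B3LYP-D3(BJ)/def2-SVP in the gas phase was 2.0 kcal/mol too high, which counts as a hit.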